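`C[C@@H:6]([OH:5])[CH:3](N)N`

C3 carries two amino groups and one hydrogen, and C6, bonded to it, carries a hydroxyl group, a methyl group and one hydrogen: `C[C@@H:6]([OH:5])[CH:3](N)N>>N[CH2:3]N.C[CH:6]=[O:5]`. In this step, as in every member of its class, a carbon-hydrogen bond forms, a carbon-carbon bond breaks, a hydrogen-oxygen bond breaks and a carbon-oxygen single bond becomes a double bond; the members are steps that start from one molecule, all from two public data sets and recomputed here. For the class it counts which bonds change and which of them share an atom, nothing else in the molecule; no member has more than 10 non-hydrogen atoms.

The reactant `C[C@@H:6]([OH:5])[CH:3](N)N` is a single open chain of three carbons: the methyl carbon, then C6, then C3. It is an amino alcohol, with C6 drawn as a stereocentre. The hydroxyl group on C6 consists of O5 and H5, and O5 is the only oxygen in the molecule. Along the chain, H5 stands three bonds from C3, with O5 and C6 between them. Here O5-H5 breaks and C3-H5 forms, which hands the hydroxyl hydrogen to the carbon bearing the two amino groups. C3-C6 breaks, and this is the one carbon-carbon bond in the step that changes, leaving two separate molecules. C6-O5 rises to a double bond. At the saddle point the reacting atoms C3, C6, O5 and H5 form a ring of four atoms, and each of the four changing bonds is one side of it. The products are diaminomethane, `N[CH2:3]N`, in which C3 now bears the former H5 as a new hydrogen, and acetaldehyde, `C[CH:6]=[O:5]`, in which C6 now bears a carbonyl oxygen, O5, and is no longer a stereocentre.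

Both barriers count from the minimum at the reactant end of the path, at B3LYP-D3(BJ)/def2-SVP, with geometries and harmonic frequencies of that level, as an ideal gas at 298.15 K and 1 atm; in this class one molecule passes through the saddle point. A free energy of activation holds more than the electronic barrier: the changes in zero-point energy and thermal enthalpy, and the entropy change times minus the temperature. This step's barrier: 91.0 kcal/mol in electronic energy, 84.7 kcal/mol in free energy; the correction is -6.3 kcal/mol. Taken alone the entropy term amounts to -1.3 kcal/mol; with one molecule, translation is kept and rotation nearly so, and what changes is vibration. In the 191 steps counted for this class the median correction is -5.2 kcal/mol, four in five from -6.4 kcal/mol to -3.9 kcal/mol; this step's correction lies inside that range. An estimate for a further step of the class: its electronic barrier with 5.2 kcal/mol taken off, give or take 1.3 kcal/mol; at least four counted steps in five bear that out. 91.0 kcal/mol less 5.2 kcal/mol leaves 85.8 kcal/mol; computed: 84.7 kcal/mol; the gap, 1.1 kcal/mol, lies inside the margin.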